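`O=[S@:9]1[CH2:2][C:6](F)=[CH:4][CH2:1][O:7]1`

What has to be made and broken between C2, S9, C1 and O7 in `O=[S@:9]1[CH2:2][C:6](F)=[CH:4][CH2:1][O:7]1>>O=[S:9]=[O:7].F[C:6](=[CH2:2])[CH:4]=[CH2:1]`?

As drawn, from left to right, this step is a retro-hetero-Diels-Alder loss of sulfur dioxide from a sultine to a diene.

What is the reactant? `O=[S@:9]1[CH2:2][C:6](F)=[CH:4][CH2:1][O:7]1` is a six-membered ring, closed through S9, C2, C6, C4, C1 and O7 in that order. S9 carries a second oxygen outside the ring, joined by a double bond, and S9 is a stereocentre as drawn. C2 and C1 are methylene groups, C4 carries one hydrogen, and C6 carries the fluorine. The one carbon-carbon double bond of the ring lies between C6 and C4.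

Which bonds are lost? Two bonds break, C2-S9 and C1-O7. These are two ring bonds, and with both gone the ring falls into two molecules. No pair of atoms that stand apart in the reactant becomes bonded.

What becomes of the bonds that remain? C2-C6 rises to a double bond. C4-C1 rises to a double bond. O7-S9 rises to a double bond. C6-C4 drops to a single bond.

What shape do the reacting atoms take on the way? At the saddle point they form a ring of six atoms, and the shape is exo.

What comes out? One product is sulfur dioxide, `O=[S:9]=[O:7]`, in which S9 bears two oxygens and no carbon. The other is the open diene `[CH2:1]=[CH:4][C:6](=[CH2:2])F`, with C2 and C1 as methylene ends and the fluorine on C6.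

The geometries come from B3LYP-D3(BJ)/def2-SVP; the barriers, electronic energies in the gas phase, count from the reactant at its lowest located minimum. -3.9 kcal/mol: by so much this step's barrier moves from B3LYP-D3(BJ)/def2-SVP, 19.4 kcal/mol, to B3LYP-D3(BJ)/def2-TZVP, 15.5 kcal/mol. In its class, 78 steps computed alike, the same change comes to -4.6 kcal/mol in the median and to between -5.3 kcal/mol and -3.2 kcal/mol in eight of ten: this step lies inside that span. What to allow for on a next step of this class computed alike: 1.4 kcal/mol around the barrier at B3LYP-D3(BJ)/def2-SVP with the class's median added, as in eight of ten or more of these steps. For this step too the sum came within the allowance: 14.8 kcal/mol, 0.7 kcal/mol from its barrier at B3LYP-D3(BJ)/def2-TZVP.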